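What can be read off the drawings before any number is asked for? One partner is `CN(C)[CH:1](O)[OH:7]`. Its carbon C1 bears a dimethylamino group, a hydroxyl group, the hydrogen H1 and the oxygen O7, and O7 in turn bears the hydrogen H7. The other partner is `O[CH:5]=[CH2:9]`, a carbon-carbon double bond whose inner carbon C5 bears a hydroxyl group and whose outer carbon C9 is a methylene end. The products are `CN(C)[C:1](=[O:7])O` and `[CH3:9][CH2:5]O`. Two hydrogens therefore change hands. H1-C1 breaks and C5-H1 forms; H7-O7 breaks and C9-H7 forms. C1-O7 rises to a double bond, and C5-C9 drops to a single bond. The reacting atoms C1, H1, C5, C9, H7 and O7 close a ring of six atoms at the transition state.

What would one expect from these drawings alone? The forecaster reasoned that C9 should be the basic site of the enol and would take up H7 as a proton. It reasoned that C5 would then want H1 as a hydride from C1. The forecaster argued that carbon should be a poorer taker of hydrogen than oxygen, so that H7-O7 would have to stretch before C9-H7 counted as a bond. The forecaster pictured the hydride leg trailing the proton leg, so that the path would run as proton movement and then hydride movement over one saddle point. It expected a strongly downhill reaction, which should put the transition state early. The forecaster thought the two partners should suit each other, so that the barrier would stay moderate.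

Each of these claims needs a number, and the numbers need their conventions. For the energies, the level is B3LYP-D3(BJ)/def2-SVP in the gas phase and the energies are given in electronic energy, unless something else is named; a barrier is counted from the complex of the two partners. For the bonds, by bond order is meant the Wiberg bond order in the IAO basis.

Where do the two hydrogens stand on the reactant side of the stretch? Looking at H7 between O7 and C9 and at H1 between C1 and C5, at 24% of the stretch of the path in which the bonds change the electronic energy at B3LYP-D3(BJ)/def2-SVP in the gas phase is 21.8 kcal/mol above the complex of the two partners, with C5-H1 at 1.77 Å (bond order 0.07), C9-H7 at 1.73 Å (0.11), H1-C1 at 1.11 Å (0.84), H7-O7 at 0.97 Å (0.75).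

Where on the path is the top? In the calculation, the transition state comes at 50% of the stretch of the path in which the bonds change. Regarding its character: the blind forecast that the transition state would be early does not hold: judged by how far the bond changes have come, the transition state is central.

How are the four bonds to hydrogen placed at that top? There, at 50% of the stretch of the path in which the bonds change the electronic energy at B3LYP-D3(BJ)/def2-SVP in the gas phase is 35.4 kcal/mol above the complex of the two partners, with C5-H1 at 1.55 Å (bond order 0.30), C9-H7 at 1.34 Å (0.47), H1-C1 at 1.24 Å (0.61), H7-O7 at 1.25 Å (0.42). For the proton leg, at the transition state, H7-O7 and C9-H7 are about equally far along. Between the two breaking bonds, H7-O7 is further along than H1-C1 at the transition state.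

The next thing to look at is the product side, again at both hydrogens and their old and new partners. There, at 73% of the stretch of the path in which the bonds change the electronic energy at B3LYP-D3(BJ)/def2-SVP in the gas phase is 9.9 kcal/mol above the complex of the two partners, with C5-H1 at 1.14 Å (bond order 0.81), C9-H7 at 1.10 Å (0.83), H1-C1 at 1.65 Å (0.13), H7-O7 at 1.57 Å (0.11).

Does the proton leg show a sequence within itself? The midpoints are what has to be known: H7-O7 reaches half of its change at 49% of the stretch of the path in which the bonds change, and C9-H7 reaches half of its change at 50% of that stretch. The blind forecast that H7-O7 would change before C9-H7 along the path stays open: the calculation does not settle it.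

And the hydride leg? Here H1-C1 reaches half of its change at 57% of the stretch of the path in which the bonds change, and C5-H1 reaches half of its change at 57% of that stretch. As to the number of stages, the blind forecast that the path would run in two stages does not hold: along the path the bonds change in one stage.

How high is the top? The path has a barrier in electronic energy above the complex of the two partners at B3LYP-D3(BJ)/def2-SVP in the gas phase that comes to 35.4 kcal/mol. A second level on the same geometries yields a barrier in electronic energy above the complex of the two partners at ωB97M-V/def2-TZVP//B3LYP-D3(BJ)/def2-SVP in the gas phase that comes to 42.1 kcal/mol. On the height, finally, the blind forecast of 22.0 kcal/mol for the barrier in electronic energy above the complex of the two partners at B3LYP-D3(BJ)/def2-SVP in the gas phase came out 13.4 kcal/mol too low.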